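On the reacting atoms of `[S-:8][N+:9]#[C:1]c1ccc(Cl)cc1`, C1 carries a benzene ring, and that ring has a chlorine atom at the para position, opposite the point of attachment. The reacting chain runs from C1 through N9 to S8. N9 bears the formal plus charge and has no substituent beyond its two neighbours in the chain. S8 bears the formal minus charge and sits at the end of the chain, bonded to N9 alone.

The partner, `[CH:4]#[C:5]C1CC1`, is a small hydrocarbon with a carbon-carbon triple bond between C4 and C5. C4 is the open end and carries one hydrogen. C5 carries a cyclopropyl group, attached through one of its ring carbons. That ring has three carbons.

Two new bonds form: C1-C4 joins the carbon bearing the chlorophenyl group to the carbon bearing the hydrogen, and S8-C5 joins the sulfur end of the chain to the carbon bearing the cyclopropyl group. C1-N9 and C4-C5, both drawn as triple bonds in the reactants, end up as bonds of the new ring. Nothing is lost: every atom of both reactants is in the product.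

The product, `Clc1ccc(-[c:1]2[cH:4][c:5](C3CC3)[s:8][n:9]2)cc1`, is an isothiazole. Its ring has five atoms: three carbons, one nitrogen and one sulfur, with the nitrogen and sulfur bonded to each other. Going round the ring, the atoms are C1, N9, S8, C5 and C4, and then C1 again. The chlorophenyl group stays on C1, now flanked by N9 and C4. The cyclopropyl group stays on C5, flanked by S8 and C4, with its three-carbon ring intact. C4 keeps its hydrogen and lies between the two substituted ring carbons.

This reaction's class has a card, which rests on 41 reactions of our own computing; each is, as drawn, a 1,3-dipolar cycloaddition of a nitrile sulfide to an alkyne, and has a path that joins its two ends; all of them are computed here along the path that bonds the substituted carbon of the alkyne to the sulfur end of the dipole, and pair a nitrile sulfide with a terminal alkyne; this reaction, of which the same holds, is not among them. The level is ωB97M-V/def2-TZVP//B3LYP-D3(BJ)/def2-SVP in the gas phase, the energies are electronic, and a barrier counts from the separated molecules. The card's barriers have a median of 8.4 kcal/mol, which is the card's estimate for this reaction; eight of ten lie between 5.6 kcal/mol and 11.5 kcal/mol. Tried on its own members, each left out in turn, the median of the others misses the calculated barrier by 1.9 kcal/mol on the mean; 44% of these estimates lie within two kcal/mol. Computed for this reaction itself, the barrier is 11.5 kcal/mol. That lies at the upper edge of the span of the card's middle eight tenths. The estimate came out 3.1 kcal/mol too low, a miss larger than the card's mean error of 1.9 kcal/mol. At the saddle point, C1-C4 measures 2.16 Å to 2.36 Å in eight of ten of the card's reactions; the estimate, their median, is 2.24 Å, the calculated length 2.25 Å, 0.01 Å apart; S8-C5 measures 2.71 Å to 3.32 Å in eight of ten of the card's reactions; the estimate, their median, is 2.85 Å, the calculated length 2.87 Å, 0.02 Å apart. S8-C5 is the longer of the two forming bonds in the card's estimate and in the calculation alike. The saddle point is early, judged by how far the bond changes have come.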